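`[CH2:9]=[N+:8]=[N-:2].C[C:7](C)=[CH:1]C=O>>C[C:7]1(C)[CH2:9][N:8]=[N:2][C@@H:1]1C=O`

`[CH2:9]=[N+:8]=[N-:2].COC(=O)[CH:1]=[C:7](C)C>>COC(=O)[C@H:1]1[N:2]=[N:8][CH2:9][C:7]1(C)C`

Read from left to right, both reactions drawn here are of one class: each is a 1,3-dipolar cycloaddition of a diazo compound to an alkene.

Start with what stays put in both reactions. The partner is diazomethane, with methylene carbon C9, central nitrogen N8 and end nitrogen N2. The alkene has the same core each time: C7 carries two methyl groups and is double-bonded to C1, which carries one hydrogen. Two bonds form, C9-C7 and N2-C1, and they tie the two ends of the diazomethane across the alkene. C7-C1 drops to a single bond, and C9-N8 drops to a single bond. No drawn bond breaks outright, and every atom of both partners ends up in the product.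

The one group that is changed sits on C1, an atom that takes on one of the new bonds. In the formyl member the alkene is an unsaturated aldehyde, and C1 bears a carbonyl carbon with a hydrogen on it. In the methoxycarbonyl member the alkene is an unsaturated methyl ester, and C1 bears a carbonyl carbon with a methoxy group on it.

Each product is a five-membered ring of C7, C9, N8, N2 and C1, with N8 and N2 joined by a double bond. C7 holds the two methyl groups, and C1 holds its hydrogen and the changed group.

Every barrier below is computed at B3LYP-D3(BJ)/def2-SVP in the gas phase; both kinds of energy are computed on one set of geometries, optimised at B3LYP-D3(BJ)/def2-SVP, with the harmonic frequencies from there; a barrier means, for both members, the height above the separated molecules; which barrier is the lower is said only for gaps over 1.0 kcal/mol; zero-point-corrected means that the zero-point energy of the harmonic vibrations is added to the electronic energy.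

In electronic energy one finds a barrier of 10.4 kcal/mol for the formyl member and of 12.3 kcal/mol for the methoxycarbonyl member: the two lie 1.9 kcal/mol apart, and the formyl member has the lower barrier.

In the zero-point-corrected energy, the formyl member has a barrier of 12.7 kcal/mol and the methoxycarbonyl member one of 14.3 kcal/mol: the two lie 1.6 kcal/mol apart, and the formyl member has the lower barrier.

The barriers move by +2.3 kcal/mol for the formyl member and by +2.0 kcal/mol for the methoxycarbonyl member between electronic energy and the zero-point-corrected energy: the gap (the methoxycarbonyl member's barrier less the formyl member's) goes from +1.9 kcal/mol to +1.6 kcal/mol and so moves by 0.3 kcal/mol.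

For the 122 pairs counted in this class, which 139 reactions make up, barriers move by 1.9 kcal/mol in the median, gaps by 0.2 kcal/mol, each taken without its sign; in eight of ten pairs the gap moves by 0.3 kcal/mol at most; where the gap is called in electronic energy, in 102 pairs, the order holds in the zero-point-corrected energy in 102, turns in none and is too close to call in none; this pair is among those counted.

Should a further pair of this class come up, the gap in electronic energy carries over to the zero-point-corrected energy as it is, within 0.3 kcal/mol in eight cases of ten; against a gap's 0.2 kcal/mol, a barrier's own median move is 1.9 kcal/mol: twice as much or more; the 0.3 kcal/mol comes from the spread of the gaps' moves and says nothing of the error of the harmonic treatment.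

This pair's own move of the gap, 0.3 kcal/mol, lies within the 0.3 kcal/mol that covers eight cases of ten; the pair's order holds: the formyl member has the lower barrier in electronic energy and in the zero-point-corrected energy.

How often such an estimate holds was counted on some computed cases of the class; for further cases it may hold less often.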